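In `COc1cs[c:9]([N:3]=[N+:7]=[N-:1])[n:2]1>>COc1cs[c:9]2[n:3][n:7][n:1][n:2]12`, the bond you have to make is N2-N1, and no bond is drawn as breaking outright. The step drawn here, read from left to right, is an azide-tetrazole ring closure. Let us read the two structures atom by atom. What is the reactant? The reactant, `COc1cs[c:9]([N:3]=[N+:7]=[N-:1])[n:2]1`, is a thiazole: a five-membered ring holding one sulfur and one nitrogen, here with an azide group attached. Which atoms belong to that azide group? N3 is the atom bonded to C9, N7 is the central nitrogen, and N1 is the terminal one. As drawn, N7 has a formal positive charge and N1 a formal negative charge.

Now look at the neighbours. C9 is a ring carbon with the azide group on it, and its two ring neighbours are the sulfur and N2. So the azide group sits on the carbon between the two ring heteroatoms. N2 is the ring nitrogen, and it carries no substituent in the reactant. Its other ring neighbour is a carbon bearing a methoxy group, so the methoxy group stands next to N2. The remaining ring carbon bears a hydrogen and lies between the methoxy-bearing carbon and the sulfur.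

How far apart are the two atoms that have to meet? Count along the bonds: N1 to N7, N7 to N3, N3 to C9, C9 to N2. That makes four bonds between them, so the new bond N2-N1 closes a ring through C9, N3, N7, N1 and N2.

What does the product, `COc1cs[c:9]2[n:3][n:7][n:1][n:2]12`, look like? You now have two five-membered rings sharing one bond: the sulfur ring and a new ring of four nitrogens and one carbon. The shared bond is C9-N2. N2 is now bonded to three ring atoms: C9, N1 and the methoxy-bearing carbon. The product is drawn with no formal charges.

Which other bonds change? C9-N3, a single bond in the azide, gains double-bond character. C9-N2 drops to a single bond, and so does N3-N7. N7-N1 is drawn double in the azide and stands in the new ring in the product. The methoxy group and the sulfur keep their drawn positions in the product.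

At B3LYP-D3(BJ)/def2-SVP in the gas phase: electronic energies, counted from the minimum at the reactant end of the path; a bond's progress is the share made of its change in Wiberg bond order between the path's two ends. This step's barrier is 25.9 kcal/mol and its reaction energy +10.5 kcal/mol. The saddle point in numbers: N2-N1 1.90 Å (bond order 0.52). There the forming bond has come 43% of its way; in its class, 382 steps computed alike, the median is 36% and eight of ten lie between 23% and 39%: this step lies over the upper end of that span. Of these steps the half with a reaction energy of +0.9 kcal/mol or under has its saddle points at a median of 25%, the other half at 38%: in this class the bonds have come less far at the saddle points of the steps with the lower reaction energies; this step is of the half with the higher reaction energies. Its class beside two others computed alike, in the order of their median reaction energies; each gives that median and the median of how far the bonds have come at the saddle points: a 1,3-dipolar cycloaddition of a nitrile oxide to an alkyne, 118 steps: -76.2 kcal/mol, 18%; a cycloreversion of a primary ozonide to a carbonyl oxide and a carbonyl compound, 32 steps: -10.1 kcal/mol, 54%; this step's class, 382 steps: +0.9 kcal/mol, 36%. A next step of this step's class has 13 points to allow for around the class's median: eight of ten or more of its steps keep within that; less far the lower that next step's reaction energy. At the more reliable ωB97M-V/def2-TZVP the median reaction energy for this step's class would be about -5 kcal/mol in place of +0.9 kcal/mol, so over half of the steps counted for it are downhill, not uphill.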